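The question is how high the barrier of `c1cc(-[c:2]2[c:13]([O:12][CH2:10][CH:11]=[CH2:8])[cH:3][cH:5][cH:6][cH:4]2)co1>>c1cc([C@@:2]2([CH2:8][CH:11]=[CH2:10])[C:13](=[O:12])[CH:3]=[CH:5][CH:6]=[CH:4]2)co1` is, and which number the words "the barrier" stand for.

In the reactant, C13 of the benzene ring carries the oxygen O12, and O12 carries the allyl group through its methylene end C10. The neighbouring ring carbon C2 carries the furan ring, and the terminal alkene carbon of the allyl group is C8. As drawn, C2-C8 forms and O12-C10 breaks. In the product, C2 is a quaternary centre holding both the allyl group and the furan ring, C13 is a ketone carbon, and the allyl double bond lies between C10 and C11. As drawn, from left to right, this step is a Claisen-type [3,3]-sigmatropic rearrangement of an allyl vinyl or allyl aryl ether, sulfide or amine. The transition state of the calculation has the boat shape.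

The forecaster reasoned that the benzene ring must begin to lose its delocalization. It reasoned that this should make the barrier considerably higher than for aliphatic analogues. The forecaster thought that the boat geometry should suffer additionally from eclipsing. The forecaster judged that the effects of the furan ring on C2 should roughly cancel. For the energy of the whole step, the loss of the benzene ring was expected to cost a great deal. The forecaster argued that the new carbonyl and the new carbon-carbon sigma bond should pay that cost back. It concluded that these terms should nearly balance. The forecaster reasoned that the quaternary centre should also remove conjugation between the furan ring and the dienone.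

Now to the calculation. For the numbers that follow, barriers are counted from the reactant at its lowest located minimum; unless something else is named they are given in electronic energy, in the gas phase, at ωB97M-V/def2-TZVP//B3LYP-D3(BJ)/def2-SVP. The saddle point stands at a barrier of 43.5 kcal/mol in electronic energy above the reactant at its lowest located minimum at ωB97M-V/def2-TZVP//B3LYP-D3(BJ)/def2-SVP in the gas phase. As for the height of this climb, the blind forecast of 37.0 kcal/mol for the barrier in electronic energy above the reactant at its lowest located minimum at ωB97M-V/def2-TZVP//B3LYP-D3(BJ)/def2-SVP in the gas phase lies 6.5 kcal/mol under the calculated value.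

Zero-point energy is the vibrational energy that a molecule keeps even in its lowest state. With this term the step has a barrier of 41.3 kcal/mol in electronic energy with zero-point energy above the reactant at its lowest located minimum at ωB97M-V/def2-TZVP//B3LYP-D3(BJ)/def2-SVP in the gas phase. Going from electronic energy to electronic energy with zero-point energy at B3LYP-D3(BJ)/def2-SVP in the gas phase lowers the barrier, counted from the reactant at its lowest located minimum, by 2.2 kcal/mol. Enthalpy is the next kind, and the step shows a barrier of 41.2 kcal/mol in enthalpy above the reactant at its lowest located minimum at ωB97M-V/def2-TZVP//B3LYP-D3(BJ)/def2-SVP in the gas phase. Going from electronic energy to enthalpy at B3LYP-D3(BJ)/def2-SVP in the gas phase lowers the barrier, counted from the reactant at its lowest located minimum, by 2.3 kcal/mol. Passing to free energy, the step has a barrier of 42.5 kcal/mol in free energy (harmonic, 1 atm) above the reactant at its lowest located minimum at ωB97M-V/def2-TZVP//B3LYP-D3(BJ)/def2-SVP in the gas phase. The treatment of the low modes then yields a barrier of 41.8 kcal/mol in free energy (low modes after Grimme, 1 atm) above the reactant at its lowest located minimum at ωB97M-V/def2-TZVP//B3LYP-D3(BJ)/def2-SVP in the gas phase. Going from electronic energy to free energy (low modes after Grimme, 1 atm) at B3LYP-D3(BJ)/def2-SVP in the gas phase lowers the barrier, counted from the reactant at its lowest located minimum, by 1.7 kcal/mol. The standard state comes next, with a barrier of 42.5 kcal/mol in free energy (harmonic, 1 M) above the reactant at its lowest located minimum at ωB97M-V/def2-TZVP//B3LYP-D3(BJ)/def2-SVP in the gas phase. The same change for the treated low modes yields a barrier of 41.8 kcal/mol in free energy (low modes after Grimme, 1 M) above the reactant at its lowest located minimum at ωB97M-V/def2-TZVP//B3LYP-D3(BJ)/def2-SVP in the gas phase.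

The path closes with a reaction energy of 12.9 kcal/mol in electronic energy between the minima at the two ends of the path at ωB97M-V/def2-TZVP//B3LYP-D3(BJ)/def2-SVP in the gas phase. The same minima show a reaction energy of 15.4 kcal/mol in electronic energy between the minima at the two ends of the path at B3LYP-D3(BJ)/def2-SVP in the gas phase. The two sides show a reaction energy of 11.8 kcal/mol in electronic energy between the separate, relaxed molecules of the two sides at ωB97M-V/def2-TZVP//B3LYP-D3(BJ)/def2-SVP in the gas phase. The blind forecast of -1.0 kcal/mol for the reaction energy in electronic energy between the separate, relaxed molecules of the two sides at ωB97M-V/def2-TZVP//B3LYP-D3(BJ)/def2-SVP in the gas phase lies 12.8 kcal/mol under the calculated value.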